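`C[C:2]#[N+:4][N-:9]c1ccccc1.c1coc([CH:3]=[O:6])n1`

Two molecules meet in this step, and the groups around their reacting atoms can be read straight from the drawing. In the first, C2 carries a methyl group and N9 carries a phenyl group, while N4 stands between them with no substituent of its own; N4 bears the formal positive charge and N9 the formal negative one. In the second, C3 is an aldehyde carbon: it carries one hydrogen, the double bond to O6, and an oxazole ring joined through the ring carbon that lies between the ring oxygen and the ring nitrogen. The reaction as drawn is `C[C:2]#[N+:4][N-:9]c1ccccc1.c1coc([CH:3]=[O:6])n1>>C[C:2]1=[N:4][N:9](c2ccccc2)[C@@H:3](c2ncco2)[O:6]1`. The step drawn here, read from left to right, is a 1,3-dipolar cycloaddition of a nitrile imine to a carbonyl group.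

Reading across the arrow, two bonds form, C2-O6 and N9-C3, and these close a new ring through C2, N4, N9, C3 and O6. O6-C3 drops to a single bond, and C2-N4 is drawn triple on the left and double on the right. N4-N9 is drawn single on both sides. The formal charges are gone from the drawn product, and C3 is drawn there as a stereocentre bearing hydrogen, O6, N9 and the oxazole ring. The methyl, phenyl and oxazole groups stay on the atoms that carried them, and no bond inside the phenyl or oxazole ring is drawn as changing.

Energies and the movement of the bonds along the path lie beyond the drawing and belong to the calculation. For the numbers that follow, unless something else is named, barriers are counted from the complex of the two partners and given in electronic energy, in the gas phase, at B3LYP-D3(BJ)/def2-SVP. Charges are IAO charges and bond orders are Wiberg bond orders in the IAO basis.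

Along the path, the atoms to watch are C2 and O6 on one side and N9 and C3 on the other. At 3% of the stretch of the path in which the bonds change, the electronic energy at B3LYP-D3(BJ)/def2-SVP in the gas phase is 3.5 kcal/mol above the complex of the two partners, with C2-O6 at 2.52 Å (bond order 0.04), N9-C3 at 2.57 Å (0.08).

Where does the transition state lie? The transition state comes at 38% of the stretch of the path in which the bonds change. How high does it stand? The calculation finds a barrier that comes to 8.0 kcal/mol in electronic energy above the complex of the two partners at B3LYP-D3(BJ)/def2-SVP in the gas phase. Beside it stands a barrier that comes to 7.8 kcal/mol in electronic energy above the complex of the two partners at ωB97M-V/def2-TZVP//B3LYP-D3(BJ)/def2-SVP in the gas phase. How far have the two forming bonds come at that point? The two forming bonds have made 26% of their change in bond order at the transition state, on average: by that measure (under 40% early, over 60% late) it is early; where it lies on the way, in per cent of the stretch, is another measure. The path runs in one stage.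

The bonds to read once more are C2-O6 and N9-C3. At 97% of the stretch of the path in which the bonds change, the electronic energy at B3LYP-D3(BJ)/def2-SVP in the gas phase is 28.7 kcal/mol below the complex of the two partners, with C2-O6 at 1.38 Å (bond order 1.00), N9-C3 at 1.62 Å (0.86). At 97% of that stretch the path is not yet at its end: the energy there lies 10.6 kcal/mol above the minimum at the product end of the path. The step has a reaction energy of -39.3 kcal/mol in electronic energy between the minima at the two ends of the path at B3LYP-D3(BJ)/def2-SVP in the gas phase. For steps of this kind the more reliable ωB97M-V/def2-TZVP puts the reaction energy about 8 kcal/mol lower than B3LYP-D3(BJ)/def2-SVP does, which would make it about -47 kcal/mol for this step.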